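The drawing, `Br/[CH:7]=[CH:9]/[CH:3]=[CH2:1].CC[C:8](C=O)=[CH2:4]>>CC[C@@:8]1(C=O)[CH2:1][CH:3]=[CH:9][C@@H:7](Br)[CH2:4]1`, has a bromine on C7, at one end of the chain C7, C9, C3, C1, and the far end C1 is a bare methylene. On the other molecule, C8 carries an ethyl group and a formyl group, while its partner C4 is a bare methylene end. Two new bonds form, C1-C8 and C7-C4, and the ring that closes has six members. C3-C9 rises to a double bond. C1-C3, C9-C7 and C8-C4 each drop to a single bond. The step drawn here, read from left to right, is a Diels-Alder reaction. The path in question here is the exo one, with the formyl group s-cis to the C8-C4 double bond.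

The forecaster reasoned that the aldehyde on C8 would activate the C8-C4 double bond. It reasoned that the ethyl group on C8 should slow the reaction. The forecaster judged that the bromine on C7 would hold the reaction back slightly, and it reasoned that pairing C7 with the open end C4 would keep the barrier from rising too far. For the overall energy, the forecaster reasoned that two pi bonds would be traded for two sigma bonds. It expected the quaternary centre at C8 and the lost conjugation between aldehyde and alkene to trim the energy released.

How high is the climb, then? Unless something else is named, an energy here is an electronic energy at ωB97M-V/def2-TZVP on geometries from B3LYP-D3(BJ)/def2-SVP in the gas phase and a barrier is counted from the separated molecules. The calculation gives a barrier of 20.2 kcal/mol at ωB97M-V/def2-TZVP//B3LYP-D3(BJ)/def2-SVP in the gas phase, in electronic energy, above the separated molecules. The blind forecast of 22.0 kcal/mol for the barrier in electronic energy above the separated molecules at ωB97M-V/def2-TZVP//B3LYP-D3(BJ)/def2-SVP in the gas phase turned out 1.8 kcal/mol too high, which counts as a hit.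

That one saddle point can be quoted as several numbers, all correct, and the choice of method is what separates them here. On the geometries optimised at B3LYP-D3(BJ)/def2-SVP, the saddle point's and those of the minima on both sides, the barrier in electronic energy above the separated molecules in the gas phase comes to 13.5 kcal/mol at B3LYP-D3(BJ)/def2-SVP, 23.7 kcal/mol at B3LYP/6-31G(d), 19.8 kcal/mol at M06-2X/def2-TZVP, 12.0 kcal/mol at PBE0-D3(BJ)/def2-SVP and 20.2 kcal/mol at ωB97M-V/def2-TZVP. Now take the shifts one at a time. Set against B3LYP-D3(BJ)/def2-SVP, B3LYP/6-31G(d)//B3LYP-D3(BJ)/def2-SVP raises the barrier, counted from the separated molecules, by 10.2 kcal/mol; both barriers are in electronic energy in the gas phase. Next, set against B3LYP-D3(BJ)/def2-SVP, M06-2X/def2-TZVP//B3LYP-D3(BJ)/def2-SVP raises the barrier, counted from the separated molecules, by 6.3 kcal/mol; both barriers are in electronic energy in the gas phase. Finally, set against B3LYP-D3(BJ)/def2-SVP, PBE0-D3(BJ)/def2-SVP//B3LYP-D3(BJ)/def2-SVP lowers the barrier, counted from the separated molecules, by 1.5 kcal/mol; both barriers are in electronic energy in the gas phase.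

Where does the step lead? The path has a reaction energy of -42.0 kcal/mol at B3LYP-D3(BJ)/def2-SVP in the gas phase, in electronic energy, between the minima at the two ends of the path. It also has a reaction energy of -45.8 kcal/mol at ωB97M-V/def2-TZVP//B3LYP-D3(BJ)/def2-SVP in the gas phase, in electronic energy, between the minima at the two ends of the path. The calculation adds a reaction energy of -44.9 kcal/mol at ωB97M-V/def2-TZVP//B3LYP-D3(BJ)/def2-SVP in the gas phase, in electronic energy, between the separate, relaxed molecules of the two sides. The blind forecast of -38.0 kcal/mol for the reaction energy in electronic energy between the separate, relaxed molecules of the two sides at ωB97M-V/def2-TZVP//B3LYP-D3(BJ)/def2-SVP in the gas phase turned out 6.9 kcal/mol too high.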